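`CC(C)(C)/[CH:5]=[CH:1]\[CH2:3][N:7]=[N+:8]=[N-:2]>>CC(C)(C)[C@H:5]([CH:1]=[CH2:3])[N:2]=[N+:8]=[N-:7]`

`C[Si](C)(C)C/[CH:5]=[CH:1]\[CH2:3][N:7]=[N+:8]=[N-:2]>>C[Si](C)(C)C[C@@H:5]([CH:1]=[CH2:3])[N:2]=[N+:8]=[N-:7]`

The pair shown is made of two reactions of a single class: each time, from left to right as drawn, a [3,3]-sigmatropic shift of an allylic azide (Winstein rearrangement).

Both reactions have the same core: a chain of three carbons, C3, C1 and C5, and an azide group of three nitrogens, N7, N8 and N2. On the left-hand side of each reaction stands an allylic azide. C3 is a methylene carbon that carries the azide group through N7, N2 is the free terminal nitrogen, and C1 and C5 are the two carbons of the double bond. On the right-hand side stands an isomeric azide. C5 carries the azide group through N2, N7 is the free terminal nitrogen, and C1 and C3 form a vinyl group with C3 as its methylene end. The new bond is N2-C5, and N7-C3 is lost. C1-C5 drops to a single bond and C3-C1 rises to a double bond.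

The one group that is changed stands on C5, an atom whose bonds change. In the tert-butyl member it is bonded to C5 through its quaternary carbon. In the (trimethylsilyl)methyl member it is bonded to C5 through a methylene carbon, and the silicon stands on that methylene carbon. On the left-hand side C5 is a carbon of the double bond; on the right-hand side it is the carbon that carries N2.

Which member has the lower, that is the more negative, reaction energy is said only for differences above 1.0 kcal/mol; either member's reaction energy is a difference between the reactant and the product, each at its lowest located minimum: right-hand side less left-hand side; at neither level is a structure relaxed again: reactants and products stand as optimised at B3LYP-D3(BJ)/def2-SVP; neither the kind of energy nor the medium changes: each number is an electronic reaction energy in the gas phase.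

For the reaction energy at B3LYP/def2-SVP the calculation returns -2.6 kcal/mol for the tert-butyl member and 2.1 kcal/mol for the (trimethylsilyl)methyl member, so that the tert-butyl member lies 4.7 kcal/mol lower.

The reaction energies at B3LYP-D3(BJ)/def2-SVP are -3.2 kcal/mol (the tert-butyl member) and 1.8 kcal/mol (the (trimethylsilyl)methyl member), so that the tert-butyl member lies 5.0 kcal/mol lower.

On paper, the (trimethylsilyl)methyl member's reaction forwards and the tert-butyl member's backwards add up to an exchange, whose energy is the (trimethylsilyl)methyl member's reaction energy less the tert-butyl member's.

From B3LYP/def2-SVP to B3LYP-D3(BJ)/def2-SVP, -0.6 kcal/mol is the shift of the tert-butyl member's reaction energy and -0.3 kcal/mol that of the (trimethylsilyl)methyl member's; the difference reads +4.7 kcal/mol at B3LYP/def2-SVP and +5.0 kcal/mol at B3LYP-D3(BJ)/def2-SVP and so changes by 0.3 kcal/mol.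

Within the class (107 counted pairs from 83 reactions), one reaction energy shifts by 0.6 kcal/mol and a pair's difference by 0.4 kcal/mol (median sizes); in eight pairs out of ten the difference changes by 0.9 kcal/mol at most; of 82 pairs with a lower member at B3LYP/def2-SVP, that member is still the lower at B3LYP-D3(BJ)/def2-SVP in 78, the other one in 1, and the call is too close in 3; this pair was itself counted for the class.

For a pair of the class that was not counted, the difference at B3LYP-D3(BJ)/def2-SVP can be put equal to the one at B3LYP/def2-SVP, a rule that is off by 0.9 kcal/mol or less eight times out of ten; the ranking is kept in 78 of 82 ranked pairs; one reaction energy alone shifts by 0.6 kcal/mol in the median, more than the 0.4 kcal/mol of a difference but short of double; what is measured is the change of level, not the error of either level.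

Held against that rule, this pair's difference changes by 0.3 kcal/mol, within the rule's 0.9 kcal/mol; at B3LYP/def2-SVP as at B3LYP-D3(BJ)/def2-SVP, the lower reaction energy belongs to the tert-butyl member.

How often such an estimate holds was counted on some computed cases of the class; for further cases it may hold less often.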